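`F[C:9]1=[CH:6][CH2:5][CH2:4]1>>F[C:9]([CH:6]=[CH2:5])=[CH2:4]`

`CC(C)(C)[C:9]1=[CH:6][CH2:5][CH2:4]1>>CC(C)(C)[C:9]([CH:6]=[CH2:5])=[CH2:4]`

The pair shown is made of two reactions of a single class: each time, from left to right as drawn, an electrocyclic ring opening of a cyclobutene.

The fluoro member and the tert-butyl member share one carbon framework change, on the same four labelled atoms: C4, C5, C6 and C9. The left-hand side of each is a cyclobutene, a four-membered ring of these atoms with its double bond between C9 and C6. The right-hand side of each is an open chain with two double bonds and no ring. C5-C4 breaks. C5-C6 rises to a double bond, and C9-C4 rises to a double bond. C6-C9 drops to a single bond. The group that is changed is a fluorine atom in the fluoro member and a tert-butyl group in the tert-butyl member. On both sides it sits on C9, an atom whose bonds change, and C9 is bonded to C4, one end of the bond that breaks.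

Neither the kind of energy nor the level changes: each number is an electronic reaction energy at B3LYP-D3(BJ)/def2-SVP; the structures of reactants and products were optimised once, in the gas phase, and both media use them; either member's reaction energy is a difference between the reactant and the product, each at its lowest located minimum: right-hand side less left-hand side; lower means further towards the negative; at 1.0 kcal/mol or less apart, two reaction energies are too close to call.

In the gas phase the fluoro member shows a reaction energy of -11.2 kcal/mol, the tert-butyl member one of -4.6 kcal/mol, so that the fluoro member lies 6.6 kcal/mol lower.

The fluoro member has a reaction energy of -11.6 kcal/mol in a conductor-like polarizable continuum model of toluene, the tert-butyl member one of -5.0 kcal/mol; the fluoro member's reaction energy is the lower of the two, by 6.6 kcal/mol.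

The difference, the tert-butyl member's reaction energy less the fluoro member's, is itself a reaction energy: that of a formal exchange, the tert-butyl member's reaction run forwards and the fluoro member's run backwards.

The shifts from the gas phase to the conductor-like model of toluene are -0.4 kcal/mol (the fluoro member) and -0.4 kcal/mol (the tert-butyl member); the difference is +6.6 kcal/mol both times: unchanged to the tenth.

Within the class (177 counted pairs from 120 reactions), one reaction energy shifts by 0.4 kcal/mol and a pair's difference by 0.2 kcal/mol (median sizes); in eight pairs out of ten the difference changes by 0.4 kcal/mol at most; of 114 pairs with a lower member in the gas phase, that member is still the lower in the conductor-like model of toluene in 108, the other one in none, and the call is too close in 6; this pair was itself counted for the class.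

If a further pair from the class is to be judged, take the difference as it stands in the gas phase and use that value in the conductor-like model of toluene: eight pairs out of ten stay within 0.4 kcal/mol; of the 114 ranked pairs the ranking survives in 108; a difference changes by 0.2 kcal/mol in the median, a reaction energy on its own shifts by 0.4 kcal/mol: at least twice as much; agreement between the two settings is counted; the accuracy of the continuum model is a separate matter.

The rule holds exactly here: the difference is the same to the tenth at both settings; and the fluoro member keeps the lower reaction energy from the gas phase to the conductor-like model of toluene.

How often such an estimate holds was counted on some computed cases of the class; for further cases it may hold less often.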